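Two bonds have to be made and two broken in `CC[S:9]C.CC(C)[C:4](=[O:6])[O:8][OH:7]>>CC[S@:9](C)=[O:7].CC(C)[C:4]([OH:6])=[O:8]`. As drawn, from left to right, this step is an oxidation of a sulfide or thiophene at sulfur by a peracid. The sulfide `CC[S:9]C` is ethyl methyl sulfide: S9 carries an ethyl group and a methyl group, and these two carbon neighbours are its only bonded partners as drawn. The peracid `CC(C)[C:4](=[O:6])[O:8][OH:7]` is peroxyisobutyric acid. Its C4 bears an isopropyl group, a double bond to O6 and a single bond to O8. O8 is joined to O7, and O7 carries H7, the one hydrogen of the molecule that is bonded to oxygen. The peracid thus holds three oxygen atoms in an open chain, with O6 and O8 both on C4 and O7 at the far end. All the molecules of the step are neutral as drawn, and the ethyl, methyl and isopropyl groups keep all their bonds. The two new bonds are S9-O7 and H7-O6. O7-O8 breaks, and O7-H7 breaks, which takes O7 away from the peracid and hands H7 across to the other oxygen end of the acid group. At C4 the two oxygen atoms exchange their roles: C4-O6 drops to a single bond, and O8-C4 rises to a double bond. The new products are the sulfoxide `CC[S@:9](C)=[O:7]`, in which S9 bears a double bond to O7 and is drawn with a defined configuration, and isobutyric acid `CC(C)[C:4](=[O:8])[OH:6]`, in which O6 is the hydroxyl oxygen and O8 the carbonyl oxygen. Barriers from the separated molecules, in electronic energy, in the gas phase, on geometries optimised at B3LYP-D3(BJ)/def2-SVP. At B3LYP-D3(BJ)/def2-SVP this step's barrier is 3.7 kcal/mol, at ωB97M-V/def2-TZVP 15.0 kcal/mol: a move by +11.3 kcal/mol. Among the 56 steps of its class computed alike the median move is +10.6 kcal/mol; between +9.7 kcal/mol and +12.2 kcal/mol lie eight of ten: this step lies inside that span. A next step of this class computed alike: its barrier at B3LYP-D3(BJ)/def2-SVP plus the class's median, give or take 1.6 kcal/mol, is what to expect at ωB97M-V/def2-TZVP: it held in eight of ten or more of these steps. Held against this step: the sum, 14.3 kcal/mol, lies 0.7 kcal/mol from the barrier at ωB97M-V/def2-TZVP, 15.0 kcal/mol: inside the allowance.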